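`COC=[C:5]=[O:8].C[C:6](Cl)=[C:7]=O`

Bonds to make and unmake: C6-C5 forms, C7-O8 forms, the double bond C6-C7 drops to a single bond, and the double bond C5-O8 drops to a single bond. So two bonds form, none breaks outright, and no atom leaves either molecule.

Now the two molecules, both ketenes. One is methoxyketene, `COC=[C:5]=[O:8]`. C5 is its central carbon, double-bonded to O8 on one side and to the end carbon on the other. That end carbon has no label; it carries a hydrogen and the methoxy group. The other molecule is chloro(methyl)ketene, `C[C:6](Cl)=[C:7]=O`. C6 is its end carbon, carrying a methyl group and a chlorine atom. C7 is its central carbon, and it has an oxygen of its own, which has no label.

The product is `CO/C=[C:5]1/[O:8][C:7](=O)[C@:6]1(C)Cl`. It has a four-membered ring. Going round that ring, the atoms are C5, O8, C7 and C6. Note where everything ends up. The end carbon of methoxyketene stays outside the ring, still double-bonded to C5 and still carrying its hydrogen and the methoxy group, so C5 is a ring carbon with an exocyclic double bond. O8 is now the ring oxygen. C7 holds its unlabelled oxygen as an exocyclic carbonyl, so the ring contains an ester link through O8. C6 is the one saturated ring carbon, and both the methyl group and the chlorine atom remain on it. With four different substituents, C6 is a stereocentre, and the product is drawn as one stereoisomer, with a defined configuration there and at the exocyclic double bond.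

This reaction's class has a card, which rests on 44 reactions of our own computing; each is, as drawn, a [2+2] cycloaddition of two ketenes to a 4-alkylidene beta-lactone (the diketene type), and has a path that joins its two ends; all of them pair ketene or a monosubstituted ketene with a disubstituted ketene, come from parent structures in which the group on the end carbon of one ketene and the second group, beside methyl, on the end carbon of the other are varied, and have 8 to 10 non-hydrogen atoms in all. Energies are electronic energies at ωB97M-V/def2-TZVP//B3LYP-D3(BJ)/def2-SVP in the gas phase; a barrier counts from the separated molecules. Eight of ten barriers of the card lie between 9.5 kcal/mol and 20.2 kcal/mol; the median is 15.7 kcal/mol. How far such an estimate carries, the members show: left out in turn and given the median of the others, they are missed by 3.5 kcal/mol on the mean; for 43% of them the estimate lies within two kcal/mol. The card's estimate for this reaction, made without it, comes to 15.9 kcal/mol. The calculation gives a barrier of 14.0 kcal/mol. This barrier lies inside the span in which eight of ten of the card's barriers lie. The estimate is 1.9 kcal/mol too high; this miss is smaller than the card's mean error, 3.5 kcal/mol. At the saddle point, C6-C5: between 1.63 Å and 2.05 Å in eight of ten of the card's reactions, 1.92 Å by the card's estimate, 1.90 Å in the calculation; C7-O8: between 2.18 Å and 2.51 Å in eight of ten of the card's reactions, 2.42 Å by the card's estimate, 2.39 Å in the calculation. Judged by how far the bond changes have come, the transition state is early.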